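Bonds to make and break, read off the labels in `CC[S:6]([CH2:8][CH3:1])=[N:3]S(=O)(=O)C(F)F>>[CH2:1]=[CH2:8].CC[S:6][NH:3]S(=O)(=O)C(F)F`: H1-N3 forms, H1-C1 breaks, C8-S6 breaks. As drawn, from left to right, this step is a syn elimination of a sulfilimine over five centres, the nitrogen taking the beta hydrogen, giving an alkene and a sulfenamide.

Left side, one molecule: a neutral sulfilimine, with S6 drawn double to N3 and no formal charge on any atom. S6 carries two ethyl groups, and one of them does the reacting. In that one, C8 is the methylene carbon on sulfur, and C1 is the methyl carbon, beta to S6, holding H1 and two other hydrogens. Note for later: N3 has no hydrogen on this side. It bears the difluoromethylsulfonyl group, and S6 counts four bonds, two of them to N3.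

Right side, two molecules. C1 and C8 make up ethene, each carbon with two hydrogens, and C1-C8 rises to a double bond. Everything else ends up in the sulfenamide, also neutral, where the sulfur-nitrogen bond is drawn single. S6 counts two bonds there, one to carbon and one to N3. N3 counts three bonds on both sides of the arrow: on the right, one goes to S6, one to the sulfonyl sulfur and one to H1.

Both reaction energies are taken between the separate, relaxed molecules of the two sides, the reactant side's energy being taken off the product side's; the level is B3LYP-D3(BJ)/def2-SVP in the gas phase, for geometries and harmonic frequencies too; in this class one molecule becomes two; free energies are for ideal gases at 298.15 K, each species at 1 atm; the entropy term of a correction is minus that temperature times the change of entropy, so a loss of entropy gives it a plus sign. The electronic reaction energy of this step, 4.4 kcal/mol, becomes -7.9 kcal/mol in free energy: the correction amounts to -12.3 kcal/mol. By itself the entropy term is -10.2 kcal/mol: each of the two products has translation and rotation of its own, where the one reactant had a single share; the rest of the correction, -2.1 kcal/mol, is zero-point energy and thermal enthalpy. Taking every class together, over 8,900 computed steps in which one molecule becomes two, none larger than 27 non-hydrogen atoms, the median correction is -15.2 kcal/mol, four in five from -17.1 kcal/mol to -13.4 kcal/mol; for a similar step of a class not counted here the rule by the count of molecules says: take 15.2 kcal/mol off its electronic reaction energy; margin 1.9 kcal/mol. That margin comes from the steps counted, most of which lose a small molecule, and does not hold for every class: many steps that split a molecule take off about 18 kcal/mol. Within the class, over 95 counted steps, the correction has its median at -13.7 kcal/mol; -15.0 kcal/mol to -13.3 kcal/mol holds four of five; this step lies over that range. For a further step of the class: take 13.7 kcal/mol off its electronic reaction energy to obtain the one in free energy; margin 1.3 kcal/mol (how far that range reaches from its median: at least four in five of the counted steps stay within that margin); neither margin says how accurate a reaction energy is at this level: each measures the spread of the correction. The rule by the count of molecules, worked on this step, gives -10.8 kcal/mol where the calculation has -7.9 kcal/mol: 2.9 kcal/mol apart, outside that rule's margin of 1.9 kcal/mol. Worked with the class's median, 4.4 kcal/mol less 13.7 kcal/mol comes to -9.3 kcal/mol, which lies 1.4 kcal/mol from the computed -7.9 kcal/mol, outside the class's margin of 1.3 kcal/mol; of the two the class's rule lands nearer.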